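The forecaster had the drawn structures, the list of bonds that change, the level, the medium and the question in front of it; it saw no number from the calculation. The reaction as drawn is `C1[NH+:4]([C@](COC(CNC([C@H](CC(C)C)NC(C)=O)=O)=O)(OC)[O-:2])CCC1.c1cc[c:9]([nH:5]c1)=[O:7]>>C(C[C@@H](C(NCC(=O)OC[C@](OC)([N:4]1CCCC1)[OH:2])=O)NC(C)=O)(C)C.c1c[c:9]([n:5]cc1)[OH:7]`. The drawing shows a proton relay via 2-pyridone which converts a zwitterionic tetrahedral adduct into the neutral one.

Start with what the drawing shows. On the left, one carbon of the substrate carries a methoxy group, a carbon chain, O2 with a formal negative charge and N4 with a formal positive charge. H4 sits on N4. The pyridone carries H5 on its ring nitrogen N5, and O7 sits on C9 as a carbonyl oxygen. On the right, both formal charges are gone: O2 carries the former H5, and O7 carries the former H4. Two bonds form, O2-H5 and H4-O7, and two break, N4-H4 and N5-H5. O7-C9 becomes single.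

The forecaster reasoned that two opposite charges so close together would be very unfavourable in the gas phase. It expected the loss of that charge pair to release a great deal of energy, even after paying for what it mistook for the less stable tautomer on the right; in the gas phase the free hydroxypyridine is in fact slightly more stable than the pyridone. The forecaster pictured the reactants tightly held by two strong contacts, and it expected little movement of the heavy atoms. It concluded that the barrier should be mostly the cost of squeezing those contacts and beginning to stretch N5-H5. For the transition state the forecaster expected H5 to go first because O2 should pull hardest. H4 should go second as charge gathered on O7. The forecaster judged that O2-H5 should be close to finished at the transition state but longer than a finished bond. It expected N4-H4 to be only moderately stretched beyond its normal length.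

Turning to the calculation, barriers count from the reactant-side minimum, in gas-phase electronic energy; in that minimum the molecules form one complex. Both energies and geometries were taken from OrbMol v2, which is a neural network potential.

The step as drawn has a reaction energy of -0.8 kcal/mol between the two end minima, with the products still together as one complex. At this level, and between these minima, the step releases less energy than the forecaster expected. What has to be cleared is a 4.3 kcal/mol barrier. The blind forecast of 3.0 kcal/mol for the barrier lies 1.3 kcal/mol under the calculated value. One arrangement and conformer of the partners was followed, and a lower one is not ruled out.

Now the geometry of the four moving bonds. For how far they have changed, the bond orders are of Wiberg's kind, computed with GFN2-xTB. The pyridone's two bonds show a bond order of 0.33 for N5-H5 at the transition state and a bond order of 0.23 for H4-O7, beside a bond order of 1.37 for O7-C9. The substrate's two bonds show a bond order of 0.54 for O2-H5 and a bond order of 0.66 for N4-H4.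

Lengths give the same four bonds in ångström. The breaking bond on N5 shows N5-H5 at 1.06 Å at the path's start and an N5-H5 distance of 1.38 Å at the saddle point. The new bond on O7 shows H4-O7 at 1.44 Å at the saddle point and an H4-O7 distance of 1.01 Å at the path's product end.

On the substrate, the new bond on O2 comes out with O2-H5 at 1.13 Å in the transition state. The guess of 1.20 Å for O2-H5 is 0.07 Å longer than the calculated value. For comparison, the finished bond shows an O2-H5 length of 0.99 Å at the path's product end.

The last bond to look at is the breaking one on N4, which shows an N4-H4 length of 1.05 Å at the reactant end and an N4-H4 distance of 1.12 Å at the saddle point. The guess of 1.15 Å for N4-H4 is 0.03 Å longer than the calculated value. The potential imitates ωB97M-V with def2-TZVPD. To agree with DFT on like steps, the energy of the saddle point was lowered by three tenths of a kcal/mol. Electronic energies include no zero-point energy, and a hydrogen moves in this step.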